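`COC(=O)[N-:6]/[N+:9](C)=[N:3]/C.N#CC[CH:1]=[CH2:8]>>COC(=O)[N:6]1[N:9](C)[N:3](C)[C@@H:1](CC#N)[CH2:8]1`

`C/[N:3]=[N+:9](\C)[N-:6]C(=O)C(F)(F)F.N#CC[CH:1]=[CH2:8]>>C[N:3]1[N:9](C)[N:6](C(=O)C(F)(F)F)[CH2:8][C@H:1]1CC#N`

Taken from left to right as drawn, the one reaction is a 1,3-dipolar cycloaddition of an azimine to an alkene and so is the other.

The methoxycarbonyl member and the trifluoroacetyl member share one alkene and one azimine frame. On the left-hand side of each stand two separate molecules. One is the alkene, with its double bond between C1 and C8; C1 carries a cyanomethyl group and C8 is a methylene end. The other is an open chain of three nitrogen atoms, N3, N9 and N6, with a methyl group on N3 and another on N9. N3 and N9 are joined by a double bond, N9 bears a formal positive charge and N6 a formal negative charge. On the right-hand side of each stands one molecule, a saturated ring of five atoms in the order N3, N9, N6, C8, C1, and it carries no formal charge. Two bonds are new there: N3-C1 forms and N6-C8 forms. N3-N9 drops to a single bond, and C1-C8 drops to a single bond. No pair of atoms bonded on the left-hand side stands apart on the right-hand side. The one group that is changed sits on N6: a methoxycarbonyl group in the methoxycarbonyl member, a trifluoroacetyl group in the trifluoroacetyl member. Its carbonyl carbon is bonded directly to N6, an atom whose bonds change, at the negatively charged end of the chain on the left-hand side and on the ring nitrogen joined to N9 and C8 on the right-hand side.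

In the solvent model no structure is relaxed again: reactants and products stand as optimised in the gas phase; right-hand side less left-hand side, taken between the separate, relaxed molecules of the two sides: that is either member's reaction energy; lower means further towards the negative; at 1.0 kcal/mol or less apart, two reaction energies are too close to call; only the medium changes; the reaction energies stay electronic and at B3LYP-D3(BJ)/def2-SVP. In the gas phase the reaction energy of the methoxycarbonyl member is -44.1 kcal/mol and that of the trifluoroacetyl member -46.9 kcal/mol; the difference comes to 2.8 kcal/mol, and the lower value belongs to the trifluoroacetyl member. The reaction energies in a conductor-like polarizable continuum model of toluene are -41.3 kcal/mol (the methoxycarbonyl member) and -43.6 kcal/mol (the trifluoroacetyl member); the two differ by 2.3 kcal/mol, with the trifluoroacetyl member the lower. The difference, the trifluoroacetyl member's reaction energy less the methoxycarbonyl member's, is itself a reaction energy: that of a formal exchange, the trifluoroacetyl member's reaction run forwards and the methoxycarbonyl member's run backwards. On going from the gas phase to the conductor-like model of toluene the reaction energy of the methoxycarbonyl member shifts by +2.8 kcal/mol, the one of the trifluoroacetyl member by +3.3 kcal/mol; the difference was -2.8 kcal/mol and becomes -2.3 kcal/mol: a change of 0.5 kcal/mol. For this class the count runs over 289 pairs, which draw on 214 reactions: by size, reaction energies shift by 3.3 kcal/mol in the median and differences change by 0.5 kcal/mol; eight in ten differences change by no more than 0.9 kcal/mol; ranking is possible in the gas phase for 224 pairs: in the conductor-like model of toluene the ranking comes out the same in 207, opposite in none, too close to call in 17; this pair was itself counted. If a further pair from the class is to be judged, no correction is applied: the difference in the gas phase is taken over in the conductor-like model of toluene, and eight times out of ten that misses by 0.9 kcal/mol or less; in 207 of the 224 ranked pairs the lower member stays the same; single reaction energies are shifted at least twice as much, 3.3 kcal/mol against 0.5 kcal/mol in the median; what is measured is the change of medium, not the error of the continuum model. In this pair the difference changes by 0.5 kcal/mol, within the rule's 0.9 kcal/mol; and the trifluoroacetyl member keeps the lower reaction energy from the gas phase to the conductor-like model of toluene.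

How often such an estimate holds was counted on some computed cases of the class; for further cases it may hold less often.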